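`CC(C)[C:5]#[C:8][CH2:6][O:9][S:7]c1ccccc1`

An isopropyl group sits on C5, at one end of the alkyne. The other alkyne carbon, C8, carries the methylene carbon C6, which holds O9, and O9 is joined to S7, which bears a phenyl ring. As drawn, the step is `CC(C)[C:5]#[C:8][CH2:6][O:9][S:7]c1ccccc1>>CC(C)[C:5](=[C:8]=[CH2:6])[S@:7](c1ccccc1)=[O:9]`. As drawn, from left to right, this step is a [2,3]-sigmatropic rearrangement of a propargylic sulfenate to an allenyl sulfoxide. C5-S7 forms and C6-O9 breaks. On the right-hand side C5, C8 and C6 make up the allene, with double bonds C5-C8 and C8-C6. S7 keeps its phenyl ring and O9, now drawn with a double bond to sulfur. At the transition state the reacting atoms form a ring of five atoms.

The forecaster pictured a lone pair on S7 attacking C5 while C6-O9 broke. The whole shift should run through a single transition state in one continuous stage, with no intermediate plateau. The forecaster reasoned that C6-O9 would loosen ahead of the new C5-S7 bond, since oxygen would be leaving a propargylic carbon and sulfur would be a soft, polarizable nucleophile. That advanced bond breaking should pull the transition state toward the middle of the path. The forecaster judged the transition state central. The forecaster guessed the barrier height from rearrangements of this family with a sulfur nucleophile adding to an alkyne.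

Now to the path itself. Energies are given in electronic energy at B3LYP-D3(BJ)/def2-SVP in the gas phase and a barrier is counted from the minimum at the reactant end of the path, unless something else is named. Throughout, by bond order is meant the Wiberg bond order in the IAO basis. The two bonds to watch are C5-S7 and C6-O9. At 25% of the stretch of the path in which the bonds change, the electronic energy at B3LYP-D3(BJ)/def2-SVP in the gas phase is 17.4 kcal/mol above the minimum at the reactant end of the path, with C5-S7 at 2.56 Å (bond order 0.15), C6-O9 at 1.68 Å (0.71).

Where does the transition state lie? The transition state is reached at 45% of the stretch of the path in which the bonds change. The blind forecast that the transition state would be central holds: judged by how far the bond changes have come at the transition state, 53% on average (under 40% early, over 60% late), the transition state is central; the per cent of the stretch says where it lies on the way, which is another measure.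

How high does the path stand there? The calculation gives a barrier that comes to 24.1 kcal/mol above the minimum at the reactant end of the path, in electronic energy at ωB97M-V/def2-TZVP//B3LYP-D3(BJ)/def2-SVP in the gas phase. The path itself has a barrier that comes to 22.4 kcal/mol above the minimum at the reactant end of the path, in electronic energy at B3LYP-D3(BJ)/def2-SVP in the gas phase. The blind forecast of 22.0 kcal/mol for the barrier in electronic energy above the minimum at the reactant end of the path at B3LYP-D3(BJ)/def2-SVP in the gas phase turned out 0.4 kcal/mol too low, which counts as a hit.

Do C5-S7 and C6-O9 change together or one after the other? C6-O9 reaches half of its change at 38% of the stretch of the path in which the bonds change, and C5-S7 reaches half of its change at 49% of that stretch. The blind forecast that C6-O9 would change before C5-S7 along the path has the numbers leaning in its favour: they put C6-O9 ahead, though not by enough on every measure for a firm call. As for the shape of the path, the forecast that the path would run in one stage holds: the path has a single stage.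

Then C5-S7 and C6-O9 once more. At 98% of the stretch of the path in which the bonds change, the electronic energy at B3LYP-D3(BJ)/def2-SVP in the gas phase is 12.3 kcal/mol above the minimum at the reactant end of the path, with C5-S7 at 1.92 Å (bond order 0.71), C6-O9 at 2.89 Å (0.03). The point at 98% of that stretch is not the path's end: its energy stands 2.8 kcal/mol above the minimum at the product end of the path. The step comes with a 9.5 kcal/mol reaction energy between the minima at the two ends of the path, in electronic energy at B3LYP-D3(BJ)/def2-SVP in the gas phase. A basis as small as def2-SVP describes oxidised sulfur poorly. On the same geometries the more reliable ωB97M-V/def2-TZVP gives this step a reaction energy of +1.2 kcal/mol. By experiment this kind of rearrangement runs downhill, even where a calculation makes it uphill: in solution, propargylic sulfenates as a rule turn wholly into the allenyl sulfoxides.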